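Which bonds have to be made and broken in `C[C:2](=O)[O:4]/[C:6](C)=[CH:7]\[C:1](c1ccncc1)=[O:8]>>C[C:2](=O)[O:8]/[C:1](c1ccncc1)=[CH:7]\[C:6](C)=[O:4]`? O8-C2 forms and O4-C2 breaks. The acyl carbon C2 starts on O4, at the end that carries the methyl group, and finishes on O8, at the end that carries the pyridine ring. What has to change in the chain between the two oxygens? In the drawing, C1-C7 rises to a double bond, C6-O4 rises to a double bond, O8-C1 drops to a single bond and C7-C6 drops to a single bond. The step drawn here, read from left to right, is a 1,5-shift of an acyl group between the two oxygens of an enol ester of a 1,3-dicarbonyl compound.

The saddle point and the minima on both sides were optimised at B3LYP-D3(BJ)/def2-SVP in the gas phase, and every other level here is a single point on those geometries. So what is open? How high does the saddle point stand above the reactant, how far does that number differ from level to level, and how do the two sides stand to each other?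

One convention for everything that comes now: energies are given in electronic energy at B3LYP-D3(BJ)/def2-SVP in the gas phase, unless something else is named, and a barrier is counted from the reactant at its lowest located minimum. You start from a barrier of 12.0 kcal/mol in electronic energy above the reactant at its lowest located minimum at B3LYP-D3(BJ)/def2-SVP in the gas phase. Now keep the geometries and change the level, one single point at a time. The calculation gives a barrier of 11.6 kcal/mol in electronic energy above the reactant at its lowest located minimum at B3LYP/6-31G(d)//B3LYP-D3(BJ)/def2-SVP in the gas phase. Next comes a barrier of 11.7 kcal/mol in electronic energy above the reactant at its lowest located minimum at B3LYP-D3(BJ)/def2-TZVP//B3LYP-D3(BJ)/def2-SVP in the gas phase. Then you read a barrier of 12.0 kcal/mol in electronic energy above the reactant at its lowest located minimum at PBE0-D3(BJ)/def2-SVP//B3LYP-D3(BJ)/def2-SVP in the gas phase. The remaining single point yields a barrier of 14.1 kcal/mol in electronic energy above the reactant at its lowest located minimum at ωB97X-D/6-311+G(d,p)//B3LYP-D3(BJ)/def2-SVP in the gas phase.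

Now the two sides of the reaction. What separates them in energy? Your starting value is a 0.0 kcal/mol reaction energy in electronic energy between the separate, relaxed molecules of the two sides at B3LYP-D3(BJ)/def2-SVP in the gas phase. Take the single points in the order you just used. You begin with a 0.3 kcal/mol reaction energy in electronic energy between the separate, relaxed molecules of the two sides at B3LYP/6-31G(d)//B3LYP-D3(BJ)/def2-SVP in the gas phase. Next stands a -0.3 kcal/mol reaction energy in electronic energy between the separate, relaxed molecules of the two sides at B3LYP-D3(BJ)/def2-TZVP//B3LYP-D3(BJ)/def2-SVP in the gas phase. Then comes a 0.1 kcal/mol reaction energy in electronic energy between the separate, relaxed molecules of the two sides at PBE0-D3(BJ)/def2-SVP//B3LYP-D3(BJ)/def2-SVP in the gas phase. Finally you have a -0.1 kcal/mol reaction energy in electronic energy between the separate, relaxed molecules of the two sides at ωB97X-D/6-311+G(d,p)//B3LYP-D3(BJ)/def2-SVP in the gas phase.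

Back to the barrier, and this time set each level against the level of the geometry, in the order you know by now. What does the opening single point do? Going from B3LYP-D3(BJ)/def2-SVP to B3LYP/6-31G(d)//B3LYP-D3(BJ)/def2-SVP, in electronic energy in the gas phase, moves the barrier, counted from the reactant at its lowest located minimum, by 0.4 kcal/mol, which counts as about the same. And the next one? Going from B3LYP-D3(BJ)/def2-SVP to B3LYP-D3(BJ)/def2-TZVP//B3LYP-D3(BJ)/def2-SVP, in electronic energy in the gas phase, moves the barrier, counted from the reactant at its lowest located minimum, by 0.3 kcal/mol, which counts as about the same. What about the third? Going from B3LYP-D3(BJ)/def2-SVP to PBE0-D3(BJ)/def2-SVP//B3LYP-D3(BJ)/def2-SVP, in electronic energy in the gas phase, moves the barrier, counted from the reactant at its lowest located minimum, by 0.0 kcal/mol, which counts as about the same. And the one that remains? Going from B3LYP-D3(BJ)/def2-SVP to ωB97X-D/6-311+G(d,p)//B3LYP-D3(BJ)/def2-SVP, in electronic energy in the gas phase, raises the barrier, counted from the reactant at its lowest located minimum, by 2.1 kcal/mol.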